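The forecaster thought of charge on seeing `c1(c[n:9]cc(C(=O)NC)c1)/C=C/c1ccccc1C.[Cl:2][CH2:3]C(NC)=O>>CNC([CH2:3][n+:9]1cc(cc(c1)/C=C/c1c(cccc1)C)C(=O)NC)=O.[Cl-:2]`. The change drawn is a halide displacement at carbon by a pyridine-type ring nitrogen. The substrate carries the ring nitrogen N9, and the chloroacetamide carries C3 with Cl2 attached. N9-C3 forms and C3-Cl2 breaks.

It reasoned that two neutral partners would turn into a cation and a chloride, and it expected that separation of charge to push the barrier up. The forecaster thought the amide carbonyl next to C3 should make that carbon easier to attack. It expected the antibonding orbital of that carbonyl to mix with the breaking bond. The amide hydrogen of the chloroacetamide might lean toward the leaving chloride and ease the negative charge there. The forecaster judged that the amide on the ring should weaken N9 as a nucleophile, and it thought the styryl group should partly offset this. It expected weak attraction between the two partners, and it reasoned that part of this attraction would be lost in the lined-up arrangement, which would raise the barrier. It reasoned that C3-Cl2 should be clearly stretched from its normal length at the transition state, and it expected N9-C3 to be clearly longer than its final value.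

Now the calculation. Both geometries and energies rest on the neural network potential OrbMol v2. Numbers mean gas-phase electronic energy, measured from the complex of the two partners, save where noted. The step comes out with a barrier of 34.5 kcal/mol. The blind forecast of 25.0 kcal/mol for the barrier was 9.5 kcal/mol too low. The path was traced from one starting conformer.

The geometry comes next. GFN2-xTB gave both the charges and the Wiberg bond orders. The three reacting atoms show an angle N9-C3-Cl2 of 174° in the transition state. The two changing bonds show an N9-C3 bond order of 0.41 at the transition state and a C3-Cl2 bond order of 0.45. The drawn molecules supply the reference lengths, with a C3-Cl2 distance of 1.79 Å in the path's first minimum and N9-C3 at 1.48 Å at the product end of the path. For the bond to chlorine, the optimised structure has C3-Cl2 of length 2.36 Å at the saddle point. The forecast of 2.30 Å for C3-Cl2 turned out 0.06 Å too short. The bond to the ring nitrogen comes out with an N9-C3 separation of 1.93 Å at the saddle. The guess of 2.00 Å for N9-C3 was 0.07 Å too long. The potential was built to copy ωB97M-V/def2-TZVPD.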